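`O=[C:7]=[C:9](F)F.CC[C:3]#[C:4]CC#N`

The bonds to make are C9-C3 and C7-C4, in `O=[C:7]=[C:9](F)F.CC[C:3]#[C:4]CC#N>>CC[C:3]1=[C:4](CC#N)[C:7](=O)[C:9]1(F)F`. None has to break outright, but C9-C7 drops to a single bond and C4-C3 drops to a double bond. The step drawn here, read from left to right, is a [2+2] cycloaddition of a ketene with an alkyne to a cyclobutenone. Partner A is `O=[C:7]=[C:9](F)F`, which bears C7 and C9, and partner B is `CC[C:3]#[C:4]CC#N`, which bears C3 and C4. Looking at the drawing, C9 carries two fluorines and C7 carries the carbonyl oxygen. On the other side, C3 carries an ethyl group and C4 a methylene bearing the cyano group. The four atoms C3, C4, C7 and C9 end up as the ring of the product.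

What does the saddle point look like? The optimised structure has a single imaginary frequency of 297i cm-1 and 2.80 Å for C9-C3 and 1.98 Å for C7-C4 at the transition state. In the product those same contacts are a C7-C4 distance of 1.49 Å at the product end of the path and a C9-C3 distance of 1.52 Å. The bond orders are of Wiberg's kind, in the IAO basis and the charges are IAO charges, at B3LYP-D3(BJ)/def2-SVP. How far has each new bond come by the saddle point? C7-C4 stands at 32% of its change in bond order at the transition state, and C9-C3 stands at 7% of its change in bond order. Which of the two moves off the mark? Along the path C7-C4 changes before C9-C3, and the path runs in two stages through a single transition state, with no minimum between them. Where does the saddle point lie between the two ends? The transition state is early.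

Which partner supplies the electrons? Reading the frontier orbitals, the gap from the HOMO of partner B to the LUMO of partner A at B3LYP-D3(BJ)/def2-SVP, 4.7 eV, is smaller than the gap from the HOMO of partner A to the LUMO of partner B at B3LYP-D3(BJ)/def2-SVP, 6.9 eV. Partner B has given up 0.23 e of charge at the transition state, and partner A has taken up 0.23 e of charge at the transition state.

Now for the costs. What follows is enthalpy at ωB97M-V/def2-TZVP on geometries from B3LYP-D3(BJ)/def2-SVP in the gas phase, with each barrier counted from the complex of the two partners, wherever nothing else is named. What does it take to bend each partner into shape? The electronic distortion energy of partner A at B3LYP-D3(BJ)/def2-SVP in the gas phase, 13.7 kcal/mol, is larger than that of partner B, 3.2 kcal/mol. And what passes between the two once they are bent? Next comes an electronic interaction energy of -17.0 kcal/mol between the two distorted partners at the transition state at B3LYP-D3(BJ)/def2-SVP in the gas phase. How high is the climb, then? The calculation gives a barrier that comes to 7.1 kcal/mol above the complex of the two partners, in enthalpy at ωB97M-V/def2-TZVP//B3LYP-D3(BJ)/def2-SVP in the gas phase. And where does the step end? The step closes with a -71.2 kcal/mol reaction energy between the minima at the two ends of the path, in enthalpy at ωB97M-V/def2-TZVP//B3LYP-D3(BJ)/def2-SVP in the gas phase.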